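`COc1ccc(/[CH:7]=[CH:8]/[CH2:1][O:3][C:5](SC)=[S:2])cc1`

I start with the ring: S2, C5, O3, C1, C8, C7, six atoms in a closed loop once the new bond is counted. Here is the step as drawn: `COc1ccc(/[CH:7]=[CH:8]/[CH2:1][O:3][C:5](SC)=[S:2])cc1>>COc1ccc([C@@H:7]([CH:8]=[CH2:1])[S:2][C:5](SC)=[O:3])cc1`.

As drawn, from left to right, this step is a [3,3] rearrangement of an O-allylic thiono compound to the S-allylic thiolo compound, drawn as one step.

I read the left side. C1 carries O3. O3 sits on C5. C5 carries S2 as a double bond, and a second sulfur with its methyl group stays outside the ring. C7 and C8 are the alkene carbons, and C7 bears the methoxy-substituted benzene ring.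

Now the right side. S2-C7 forms. O3-C1 breaks. That is one bond made and one lost. The double bonds move too. C5-O3 rises to a double bond. S2-C5 drops to a single bond. C1-C8 rises to a double bond. C8-C7 drops to a single bond. C1 is now a terminal methylene end, and C7 carries hydrogen, S2, the benzene ring and the vinyl carbon C8.

The saddle point between these two ends is a boat. The six atoms lie roughly as in the boat form of cyclohexane, not as in its chair form.

So what is open? How high is that saddle point? How far does the number move across levels of theory, on the same geometries? What does a continuum medium do to it? And where does the step end in energy?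

I fix my terms before any number. The setting, unless another is named: electronic energy, ωB97M-V/def2-TZVP//B3LYP-D3(BJ)/def2-SVP, the gas phase, with a barrier measured from the reactant at its lowest located minimum.

For this saddle point, the calculation gives a barrier of 28.4 kcal/mol at ωB97M-V/def2-TZVP//B3LYP-D3(BJ)/def2-SVP in the gas phase, in electronic energy, above the reactant at its lowest located minimum.

That is one number for one structure. I keep the geometries and change the method. The barrier in electronic energy above the reactant at its lowest located minimum in the gas phase, always with the saddle point and the minima on both sides as optimised at B3LYP-D3(BJ)/def2-SVP, comes to 22.1 kcal/mol at B3LYP-D3(BJ)/def2-SVP, 31.3 kcal/mol at M06-2X/6-31G(d), 30.2 kcal/mol at ωB97X-D/def2-SVP and 28.4 kcal/mol at ωB97M-V/def2-TZVP.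

Next I measure from the method that made the geometries. Going from B3LYP-D3(BJ)/def2-SVP to M06-2X/6-31G(d)//B3LYP-D3(BJ)/def2-SVP, in electronic energy in the gas phase, raises the barrier, counted from the reactant at its lowest located minimum, by 9.2 kcal/mol. The second comparison runs the same way: going from B3LYP-D3(BJ)/def2-SVP to ωB97X-D/def2-SVP//B3LYP-D3(BJ)/def2-SVP, in electronic energy in the gas phase, raises the barrier, counted from the reactant at its lowest located minimum, by 8.1 kcal/mol.

The medium comes last, and I take one continuum treatment at a time. Going from the gas phase to a conductor-like polarizable continuum model of acetonitrile at B3LYP-D3(BJ)/def2-SVP, in electronic energy, lowers the barrier, counted from the reactant at its lowest located minimum, by 3.7 kcal/mol. The next treatment is this: going from the gas phase to the SMD (solvation model based on density) continuum model of acetonitrile at B3LYP-D3(BJ)/def2-SVP, in electronic energy, lowers the barrier, counted from the reactant at its lowest located minimum, by 2.8 kcal/mol. The third one changes the surrounding medium: going from the gas phase to a conductor-like polarizable continuum model of toluene at B3LYP-D3(BJ)/def2-SVP, in electronic energy, lowers the barrier, counted from the reactant at its lowest located minimum, by 1.9 kcal/mol.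

Now the end of the path. The step has a -3.1 kcal/mol reaction energy at B3LYP-D3(BJ)/def2-SVP in the gas phase, in electronic energy, between the minima at the two ends of the path. The step also has a -5.6 kcal/mol reaction energy at ωB97M-V/def2-TZVP//B3LYP-D3(BJ)/def2-SVP in the gas phase, in electronic energy, between the minima at the two ends of the path.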